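`FC(F)(F)[C:8]1=[C:9](c2ccoc2)[C@@H:7]2CC[C@H:3]1[C:4]2=[O:6]`

What does exchanging the 3-fluorophenyl group on C9 for a 3-furyl group do to the loss of carbon monoxide from a bridged ketone?

Both reactions share one skeleton. The carbonyl carbon C4 bridges C3 and C7, a double bond joins C8 and C9, and C8 carries a trifluoromethyl group. Both also share one event, written for the 3-furyl member as `FC(F)(F)[C:8]1=[C:9](c2ccoc2)[C@@H:7]2CC[C@H:3]1[C:4]2=[O:6]>>[O+:6]#[C-:4].FC(F)(F)[C:8]1=[CH:3]CC[CH:7]=[C:9]1c1ccoc1`. C7-C4 and C3-C4 break, carbon monoxide leaves, and a six-membered ring with two double bonds remains. C7-C9 rises to a double bond, C8-C3 rises to a double bond, C4-O6 rises to a triple bond, and C9-C8 drops to a single bond.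

The two reactants differ in the group on C9 alone: the 3-furyl member is `[O:6]=[C:4]1[C@H:7]2CC[C@@H:3]1[C:8](C(F)(F)F)=[C:9]2c1ccoc1` and the 3-fluorophenyl member is `[O:6]=[C:4]1[C@H:3]2CC[C@@H:7]1[C:9](c1cccc(F)c1)=[C:8]2C(F)(F)F`. C9 keeps all its neighbours, and it stands next to C7, which parts from C4. The exchange therefore sits one atom away from a breaking bond.

Three questions are open. How high is the barrier in each member? Does the exchange touch C7-C4, the breaking bond nearest the group, differently from C3-C4? Where does each reaction end?

What follows is electronic energy at ωB97M-V/def2-TZVP on geometries from B3LYP-D3(BJ)/def2-SVP in the gas phase, with each barrier counted from the reactant at its lowest located minimum, wherever nothing else is named. In the calculation, going from the 3-fluorophenyl member to the 3-furyl member raises the barrier in electronic energy above the reactant at its lowest located minimum at ωB97M-V/def2-TZVP//B3LYP-D3(BJ)/def2-SVP in the gas phase by 1.6 kcal/mol, from 37.8 kcal/mol to 39.4 kcal/mol.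

Now the transition states. The bond orders are of Wiberg's kind, in the IAO basis, at B3LYP-D3(BJ)/def2-SVP. Distances come next, with C7-C4 beside the changed group and C3-C4 at the other end of the bridge. C3-C4 at the transition state of the 3-furyl member, 2.13 Å, is longer than C7-C4, 2.09 Å, and C3-C4 at the transition state of the 3-fluorophenyl member, 2.12 Å, is longer than C7-C4, 2.08 Å.

How far has each bond come? At the transition state of the 3-furyl member, C3-C4 and C7-C4 are about equally far along, and at the transition state of the 3-fluorophenyl member, C3-C4 and C7-C4 are about equally far along. Set side by side, the two members are about the same in the C7-C4 distance, the C3-C4 distance, the share of its change in bond order that C7-C4 has made and the share of its change in bond order that C3-C4 has made, all at the transition state. Along the path, the transition state is central in both members.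

Where does each reaction end? The reaction energy in electronic energy between the separate, relaxed molecules of the two sides at ωB97M-V/def2-TZVP//B3LYP-D3(BJ)/def2-SVP in the gas phase for the 3-furyl member, 9.8 kcal/mol, is higher than that for the 3-fluorophenyl member, 8.1 kcal/mol.

For the level of the geometries, the barrier in electronic energy above the reactant at its lowest located minimum at B3LYP-D3(BJ)/def2-SVP in the gas phase for the 3-furyl member, 36.6 kcal/mol, is higher than that for the 3-fluorophenyl member, 35.4 kcal/mol.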